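Question: the barrier of one step can be quoted as several correct numbers, so which numbers belong to the step below, and what does each of them count?

The reacting atoms stand in an open chain, as drawn: `CCC[C:2]#[N+:1][CH-:9]/[C:3](C)=[N:5]/C>>CCC[c:2]1[n:1][cH:9][c:3](C)[n:5]1C`. C2 carries a propyl group and is triply bonded to N1, which bears the positive formal charge. N1 is bonded to C9, a carbon with one hydrogen and the negative formal charge. C9 is bonded to C3, which carries a methyl group and is double-bonded to N5, and N5 carries a methyl group of its own. C2 and N5 stand at the two ends of this chain, and C2-N5 forms in the step. The product has a five-membered ring.

As drawn, from left to right, this step is a ring closure of a C-imidoyl nitrile ylide to an imidazole.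

How high is the saddle point above the reactant? How far does that number move with the kind of energy, with the level of theory and with the medium?

What follows is electronic energy at ωB97M-V/def2-TZVP on geometries from B3LYP-D3(BJ)/def2-SVP in the gas phase wherever nothing else is named, with each barrier counted from the reactant at its lowest located minimum. On that footing the step has a 1.2 kcal/mol barrier in electronic energy above the reactant at its lowest located minimum at ωB97M-V/def2-TZVP//B3LYP-D3(BJ)/def2-SVP in the gas phase.

Now the kind of energy changes, while the saddle point stays the same. With zero-point energy included, the calculation arrives at a 0.9 kcal/mol barrier in electronic energy with zero-point energy above the reactant at its lowest located minimum at ωB97M-V/def2-TZVP//B3LYP-D3(BJ)/def2-SVP in the gas phase. Enthalpy comes next, with a 0.5 kcal/mol barrier in enthalpy above the reactant at its lowest located minimum at ωB97M-V/def2-TZVP//B3LYP-D3(BJ)/def2-SVP in the gas phase.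

The free energy of activation is the free energy of the transition state minus that of the reactant, at a given temperature and standard state.

The harmonic treatment of the modes yields a 1.5 kcal/mol barrier in free energy (harmonic, 1 atm) above the reactant at its lowest located minimum at ωB97M-V/def2-TZVP//B3LYP-D3(BJ)/def2-SVP in the gas phase. The treatment of the low modes after Grimme yields a 1.3 kcal/mol barrier in free energy (low modes after Grimme, 1 atm) above the reactant at its lowest located minimum at ωB97M-V/def2-TZVP//B3LYP-D3(BJ)/def2-SVP in the gas phase. The standard state is the last choice, and the harmonic treatment then comes to a 1.5 kcal/mol barrier in free energy (harmonic, 1 M) above the reactant at its lowest located minimum at ωB97M-V/def2-TZVP//B3LYP-D3(BJ)/def2-SVP in the gas phase. With the low modes after Grimme, the step has a 1.3 kcal/mol barrier in free energy (low modes after Grimme, 1 M) above the reactant at its lowest located minimum at ωB97M-V/def2-TZVP//B3LYP-D3(BJ)/def2-SVP in the gas phase.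

The same comparison can be made at the level of the geometries, where going from electronic energy to enthalpy at B3LYP-D3(BJ)/def2-SVP in the gas phase moves the barrier, counted from the reactant at its lowest located minimum, by 0.7 kcal/mol, which counts as about the same. There too, going from electronic energy to free energy (low modes after Grimme, 1 M) at B3LYP-D3(BJ)/def2-SVP in the gas phase moves the barrier, counted from the reactant at its lowest located minimum, by 0.1 kcal/mol, which counts as about the same.

Now the geometries stay and the level of theory changes: the barrier in electronic energy above the reactant at its lowest located minimum in the gas phase, always with the saddle point and the minima on both sides as optimised at B3LYP-D3(BJ)/def2-SVP, comes to 2.3 kcal/mol at B3LYP-D3(BJ)/def2-SVP, 2.1 kcal/mol at B3LYP-D3(BJ)/6-31G(d), 2.6 kcal/mol at M06-2X/6-31G(d), 2.1 kcal/mol at ωB97X-D/def2-SVP and 1.2 kcal/mol at ωB97M-V/def2-TZVP. Level by level, set against B3LYP-D3(BJ)/def2-SVP, B3LYP-D3(BJ)/6-31G(d)//B3LYP-D3(BJ)/def2-SVP moves the barrier, counted from the reactant at its lowest located minimum, by 0.2 kcal/mol, which counts as about the same, both in electronic energy in the gas phase. Next, set against B3LYP-D3(BJ)/def2-SVP, M06-2X/6-31G(d)//B3LYP-D3(BJ)/def2-SVP moves the barrier, counted from the reactant at its lowest located minimum, by 0.3 kcal/mol, which counts as about the same, both in electronic energy in the gas phase. Then, set against B3LYP-D3(BJ)/def2-SVP, ωB97X-D/def2-SVP//B3LYP-D3(BJ)/def2-SVP moves the barrier, counted from the reactant at its lowest located minimum, by 0.2 kcal/mol, which counts as about the same, both in electronic energy in the gas phase.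

What does a continuum around the molecule do to the barrier? For one solvent, going from the gas phase to a conductor-like polarizable continuum model of toluene at B3LYP-D3(BJ)/def2-SVP, in electronic energy, moves the barrier, counted from the reactant at its lowest located minimum, by 0.4 kcal/mol, which counts as about the same. Under the second model of that solvent, going from the gas phase to the SMD (solvation model based on density) continuum model of toluene at B3LYP-D3(BJ)/def2-SVP, in electronic energy, moves the barrier, counted from the reactant at its lowest located minimum, by 0.4 kcal/mol, which counts as about the same. For the other solvent, going from the gas phase to a conductor-like polarizable continuum model of acetonitrile at B3LYP-D3(BJ)/def2-SVP, in electronic energy, moves the barrier, counted from the reactant at its lowest located minimum, by 0.8 kcal/mol, which counts as about the same. Under its second model, going from the gas phase to the SMD (solvation model based on density) continuum model of acetonitrile at B3LYP-D3(BJ)/def2-SVP, in electronic energy, moves the barrier, counted from the reactant at its lowest located minimum, by 0.8 kcal/mol, which counts as about the same.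

Where does the step lead? The path has a reaction energy of -59.1 kcal/mol in electronic energy between the minima at the two ends of the path at B3LYP-D3(BJ)/def2-SVP in the gas phase. The step has a reaction energy of -66.2 kcal/mol in electronic energy between the minima at the two ends of the path at ωB97M-V/def2-TZVP//B3LYP-D3(BJ)/def2-SVP in the gas phase.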